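The bonds to be made and broken stand in one drawn reaction: `COc1cccc([C@:4]2(C(F)(F)F)[CH2:3][C:8](=O)[O:9]2)c1>>COc1cccc([C:4](C(F)(F)F)=[CH2:3])c1.O=[C:8]=[O:9]`. C3-C8 breaks and C4-O9 breaks. C3-C4 rises to a double bond, and O9-C8 rises to a double bond. No bond forms between atoms that start apart. Those four bonds are the whole of the change, and as drawn they are the four sides of one ring.

The starting material is a lactone with a four-membered ring. Walking round that ring, C4 is joined to C3, C3 to the carbonyl carbon C8, C8 to the ring oxygen O9, and O9 back to C4. C8 also carries the carbonyl oxygen, and that carbon-oxygen double bond is drawn on both sides of the arrow.

Cut the ring at C3-C8 and C4-O9 and it gives two fragments. C8 and O9, with the carbonyl oxygen, leave as carbon dioxide, `O=[C:8]=[O:9]`. C3 and C4 remain in the alkene `C=C(c1cccc(OC)c1)C(F)(F)F`. One carbon leaves, C8, and with it two oxygens, O9 and the carbonyl oxygen. Every other atom of the lactone stays in the alkene, and no hydrogen moves anywhere in this step.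

C4 holds the trifluoromethyl group, the aryl ring with its methoxy group in the meta position, O9 and C3. Those are four different groups, and the drawing marks a defined configuration at this carbon, the one stereocentre of the lactone. In the alkene C4 holds three groups: the trifluoromethyl group, the aryl ring and the doubly bonded C3. The stereocentre is gone. C3 is a methylene in the ring and keeps its two hydrogens as the methylene end of the alkene. The aryl ring, its methoxy group and the trifluoromethyl group come through untouched as drawn.

How high is the barrier to changing all four ring bonds?

Each number in a solvent rests on single points at the gas-phase geometries, in electronic energy at B3LYP-D3(BJ)/def2-SVP, and is set against the gas phase; the barrier is counted from the minimum at the reactant end of the path; up to 0.5 kcal/mol counts as about the same. The calculation finds a barrier of 36.8 kcal/mol in the gas phase. With the conductor-like model, acetonitrile lowers the barrier by 4.1 kcal/mol; toluene lowers it by 2.1 kcal/mol. With SMD, acetonitrile lowers the barrier by 3.5 kcal/mol; toluene lowers it by 1.9 kcal/mol. For acetonitrile SMD leaves the barrier 0.6 kcal/mol above the conductor-like model's, the larger of the two gaps between the models. The charges are IAO charges. The labelled atoms are the four ring atoms as drawn, C3, C4, C8 and O9, where C3-C8 and C4-O9 break, C3-C4 rises to a double bond and O9-C8 rises to a double bond. Signs aside, the labelled atoms bear 0.19 e more charge at the transition state than at the reactant end of the path. In every 100 steps computed alike whose labelled atoms bear over 0.10 e more charge, signs aside, at the transition state, acetonitrile in the conductor-like model lowers the barrier in 62, raises it in 17 and leaves it about the same in 21: this step belongs to the 62 with the lower barrier; in SMD acetonitrile lowers this step's barrier. B3LYP-D3(BJ)/def2-SVP puts this step's gas-phase barrier too low: on the same geometries ωB97M-V/def2-TZVP gives 45.4 kcal/mol.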